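How much of the two new bonds is already in place when this step reaches its top?

The step as drawn is `C[N:8]=[N+:7]=[N-:3].COc1ccc(S(=O)(=O)[C:6]#[N:5])cc1>>COc1ccc(S(=O)(=O)[c:6]2[n:8](C)[n:7][n:3][n:5]2)cc1`. The step drawn here, read from left to right, is a 1,3-dipolar cycloaddition of an organic azide to a cyano group. Partner A is `C[N:8]=[N+:7]=[N-:3]`, which bears N3, N7 and N8, and partner B is `COc1ccc(S(=O)(=O)[C:6]#[N:5])cc1`, which bears N5 and C6.

Start with the drawing. In partner A, N8 carries the methyl group, and the chain runs on through N7 to N3. In partner B, C6 is tied to the sulfonyl group and joined by a triple bond to N5, and the sulfur also holds a benzene ring with a methoxy group. Two bonds form, N8-C6 and N3-N5, and no atom leaves. The product is a ring of five atoms, with the methyl group on N8 and the sulfonyl group on C6.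

What has to be known about the saddle point? Its geometry comes first. The optimised structure has lengths of 1.86 Å for N8-C6 and 2.31 Å for N3-N5 at the transition state. For comparison, the new ring has N8-C6 at 1.35 Å at the product end of the path and N3-N5 at 1.35 Å.

Distances alone leave open how much bonding exists there. The charges are IAO charges and the bond orders are of Wiberg's kind, in the IAO basis, at B3LYP-D3(BJ)/def2-SVP. The structure carries an N8-C6 bond order of 0.44 at the transition state and an N3-N5 bond order of 0.26. N8-C6 has made 34% of its change in bond order, and N3-N5 has made 20% of its change in bond order. On average the two forming bonds stand at 27% of their change in bond order. The two forming bonds have a synchronicity of 0.74 at the transition state. And the multiple bonds of the starting molecules? The same structure has an N8-N7 bond order of 1.40 at the transition state, an N7-N3 bond order of 2.20 and a C6-N5 bond order of 2.49. The transition state is early, and along the path the bonds change in one stage.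

Is this a true saddle point, and what moves in it? The calculation finds a single imaginary frequency of 411i cm-1. Of the stretching of the two forming bonds in the imaginary mode, N8-C6 makes up 70%.

Which partner gives electrons? In the orbitals, the gap from the HOMO of partner A to the LUMO of partner B at B3LYP-D3(BJ)/def2-SVP, 5.1 eV, is smaller than the gap from the HOMO of partner B to the LUMO of partner A at B3LYP-D3(BJ)/def2-SVP, 6.5 eV. Does charge move that way? Partner A has given up 0.19 e of charge at the transition state, and partner B has taken up 0.19 e of charge at the transition state. Inside partner B, the calculation has -0.17 e on N5 at the reactant end of the path and -0.28 e on N5 at the transition state.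

What remains is the price of reaching this point. The setting, unless another is named: electronic energy, ωB97M-V/def2-TZVP//B3LYP-D3(BJ)/def2-SVP, the gas phase, with a barrier measured from the separated molecules. The calculation gives a barrier of 16.1 kcal/mol in electronic energy above the separated molecules at ωB97M-V/def2-TZVP//B3LYP-D3(BJ)/def2-SVP in the gas phase. And where does the step end? The computed result is a reaction energy that comes to -41.8 kcal/mol in electronic energy between the separate, relaxed molecules of the two sides at ωB97M-V/def2-TZVP//B3LYP-D3(BJ)/def2-SVP in the gas phase.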